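`O=[N+]([O-])c1cccc(-c2cccc(-[c:6]3[o:8][c:4](=O)[s:5][n:9]3)c2)c1`

An aryl group sits on C6, a carbonyl oxygen outside the ring sits on C4, and O8, S5 and N9 bear ring bonds alone: `O=[N+]([O-])c1cccc(-c2cccc(-[c:6]3[o:8][c:4](=O)[s:5][n:9]3)c2)c1>>O=[C:4]=[O:8].O=[N+]([O-])c1cccc(-c2cccc([C:6]#[N+:9][S-:5])c2)c1`. The step drawn here, read from left to right, is a loss of carbon dioxide from a 1,3,4-oxathiazol-2-one to a nitrile sulfide.

What is the ring of the reactant? It has five atoms, in the order C6, O8, C4, S5, N9, and the bond from N9 closes back onto C6. It holds two carbons, one oxygen, one sulfur and one nitrogen. C4 stands between O8 and S5 and carries the carbonyl oxygen. C6 stands between O8 and N9.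

What is the aryl group on C6? It is a benzene ring joined to C6, and meta to that joint it bears a second benzene ring. That second ring carries a nitro group, again meta to the bond between the two benzene rings. No bond of these two rings or of the nitro group changes in this step.

Which bonds break? Two, both in the five-membered ring: C6-O8 and S5-C4. The ring opens at these two places, and C4, O8 and the carbonyl oxygen leave as one molecule.

What is new in the products? C4-O8 rises to a double bond, and C4 now bears two double bonds to oxygen in `O=C=O`. C6-N9 rises to a triple bond in `O=[N+]([O-])c1cccc(-c2cccc([C:6]#[N+:9][S-:5])c2)c1`. There C6 bears the aryl group and the triple bond, N9 carries a formal positive charge, and S5, bonded to N9 alone, carries a formal negative charge.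

Electronic energies in the gas phase, barriers from the reactant at its lowest located minimum; both levels on geometries from B3LYP-D3(BJ)/def2-SVP. From B3LYP-D3(BJ)/def2-SVP to ωB97M-V/def2-TZVP this step's barrier goes from 34.0 kcal/mol to 41.6 kcal/mol: by +7.6 kcal/mol. For that change the class's median is +7.5 kcal/mol over 97 steps computed alike; eight of ten lie between +6.5 kcal/mol and +8.0 kcal/mol; this step lies inside that span. The barrier at B3LYP-D3(BJ)/def2-SVP with the class's median added came within 1.0 kcal/mol of the barrier at ωB97M-V/def2-TZVP in eight of ten or more of these steps: allow for as much on a next step of the class. This step's own sum, 41.5 kcal/mol, misses its barrier at ωB97M-V/def2-TZVP by 0.1 kcal/mol: within the allowance.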